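`CC[C@:2]([CH2:5]C)([O-:1])[C:3](C)=[O:7]`

C2 carries the negatively charged oxygen O1 and two ethyl groups, one of them attached through C5. Its neighbour C3 is a carbonyl carbon with a methyl group and the oxygen O7. Drawn in full, the step is `CC[C@:2]([CH2:5]C)([O-:1])[C:3](C)=[O:7]>>CC[C:2](=[O:1])[C@@:3](C)([CH2:5]C)[O-:7]`.

The step drawn here, read from left to right, is an alpha-ketol rearrangement of an alkoxide, a carbon group passing from the carbinol carbon to the carbonyl carbon.

Set side by side, the two structures demand four changes: C5-C3 forms and C2-C5 breaks, O1-C2 rises to a double bond and C3-O7 drops to a single bond. The formal negative charge stands on O1 on the left and on O7 on the right.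

What should the step release or cost? From the structures one would expect a balance close to neutral. The forecaster reasoned that each side paired a tertiary alkoxide carbon with a ketone. It reasoned that the ethyl ketone of the product would gain slightly over the methyl ketone of the reactant, while the alkoxide would lose a little support in exchange. It expected a slightly exothermic step.

How hard should the migration of the ethyl group be? The forecaster reasoned that alkyl groups would migrate reluctantly, since a saturated carbon would have no lobe to spread charge in the bridge. It expected help from the electron pressure of the alkoxide and from the ketone as acceptor. The forecaster thought the continuum medium would stabilise the localized alkoxide of the reactant beyond the charge-spread transition state, and that this would raise the barrier.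

How high does the saddle point stand? The level is ωB97M-V/def2-TZVP//B3LYP-D3(BJ)/ma-def2-SVP (with p functions on hydrogen) in a conductor-like polarizable continuum model of water and the energies are given in electronic energy, unless something else is named; a barrier is counted from the reactant at its lowest located minimum; the geometries were optimised in that medium too. On that footing the calculation finds a barrier of 21.9 kcal/mol in electronic energy above the reactant at its lowest located minimum at ωB97M-V/def2-TZVP//B3LYP-D3(BJ)/ma-def2-SVP (with p functions on hydrogen) in a conductor-like polarizable continuum model of water. The blind forecast of 25.0 kcal/mol for the barrier in electronic energy above the reactant at its lowest located minimum at ωB97M-V/def2-TZVP//B3LYP-D3(BJ)/ma-def2-SVP (with p functions on hydrogen) in a conductor-like polarizable continuum model of water came out 3.1 kcal/mol too high.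

That figure is bare electronic energy, and the same saddle point can be quoted in other kinds of energy. Zero-point energy is the vibrational energy that a molecule keeps even at absolute zero. Counting it gives a barrier of 20.4 kcal/mol in electronic energy with zero-point energy above the reactant at its lowest located minimum at ωB97M-V/def2-TZVP//B3LYP-D3(BJ)/ma-def2-SVP (with p functions on hydrogen) in a conductor-like polarizable continuum model of water. Enthalpy brings a barrier of 20.4 kcal/mol in enthalpy above the reactant at its lowest located minimum at ωB97M-V/def2-TZVP//B3LYP-D3(BJ)/ma-def2-SVP (with p functions on hydrogen) in a conductor-like polarizable continuum model of water. The next kind in line gives a barrier of 20.8 kcal/mol in free energy (harmonic, 1 atm) above the reactant at its lowest located minimum at ωB97M-V/def2-TZVP//B3LYP-D3(BJ)/ma-def2-SVP (with p functions on hydrogen) in a conductor-like polarizable continuum model of water. Treating the low modes after Grimme yields a barrier of 20.6 kcal/mol in free energy (low modes after Grimme, 1 atm) above the reactant at its lowest located minimum at ωB97M-V/def2-TZVP//B3LYP-D3(BJ)/ma-def2-SVP (with p functions on hydrogen) in a conductor-like polarizable continuum model of water. A change of standard state brings a barrier of 20.8 kcal/mol in free energy (harmonic, 1 M) above the reactant at its lowest located minimum at ωB97M-V/def2-TZVP//B3LYP-D3(BJ)/ma-def2-SVP (with p functions on hydrogen) in a conductor-like polarizable continuum model of water. With both the low-mode treatment and that standard state, the calculation arrives at a barrier of 20.6 kcal/mol in free energy (low modes after Grimme, 1 M) above the reactant at its lowest located minimum at ωB97M-V/def2-TZVP//B3LYP-D3(BJ)/ma-def2-SVP (with p functions on hydrogen) in a conductor-like polarizable continuum model of water.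

What do other levels of theory make of the same geometries? The barrier in electronic energy above the reactant at its lowest located minimum in a conductor-like polarizable continuum model of water, always with the saddle point and the minima on both sides as optimised at B3LYP-D3(BJ)/ma-def2-SVP (with p functions on hydrogen), comes to 18.4 kcal/mol at B3LYP-D3(BJ)/ma-def2-SVP (with p functions on hydrogen), 20.9 kcal/mol at M06-2X/def2-TZVP, 18.4 kcal/mol at PBE0-D3(BJ)/def2-TZVP, 21.4 kcal/mol at ωB97X-D/def2-TZVP and 21.9 kcal/mol at ωB97M-V/def2-TZVP.

Last comes the surrounding medium, in three continua. Going from the gas phase to a conductor-like polarizable continuum model of dichloromethane at B3LYP-D3(BJ)/ma-def2-SVP (with p functions on hydrogen), both on the geometries optimised in a conductor-like polarizable continuum model of water, in electronic energy, raises the barrier, counted from the reactant at its lowest located minimum, by 4.0 kcal/mol. Next in line, going from the gas phase to a conductor-like polarizable continuum model of acetonitrile at B3LYP-D3(BJ)/ma-def2-SVP (with p functions on hydrogen), both on the geometries optimised in a conductor-like polarizable continuum model of water, in electronic energy, raises the barrier, counted from the reactant at its lowest located minimum, by 4.4 kcal/mol. For the medium of the geometry, going from the gas phase to a conductor-like polarizable continuum model of water at B3LYP-D3(BJ)/ma-def2-SVP (with p functions on hydrogen), both on the geometries optimised in a conductor-like polarizable continuum model of water, in electronic energy, raises the barrier, counted from the reactant at its lowest located minimum, by 4.5 kcal/mol.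

Where does the step lead? It closes with a -1.1 kcal/mol reaction energy in electronic energy between the minima at the two ends of the path at ωB97M-V/def2-TZVP//B3LYP-D3(BJ)/ma-def2-SVP (with p functions on hydrogen) in a conductor-like polarizable continuum model of water. Beside it stands a -2.7 kcal/mol reaction energy in electronic energy between the minima at the two ends of the path at B3LYP-D3(BJ)/ma-def2-SVP (with p functions on hydrogen) in a conductor-like polarizable continuum model of water. The calculation adds a -1.3 kcal/mol reaction energy in electronic energy between the separate, relaxed molecules of the two sides at ωB97M-V/def2-TZVP//B3LYP-D3(BJ)/ma-def2-SVP (with p functions on hydrogen) in a conductor-like polarizable continuum model of water. The blind forecast of -1.0 kcal/mol for the reaction energy in electronic energy between the separate, relaxed molecules of the two sides at ωB97M-V/def2-TZVP//B3LYP-D3(BJ)/ma-def2-SVP (with p functions on hydrogen) in a conductor-like polarizable continuum model of water came out 0.3 kcal/mol too high, which counts as a hit.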